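Start with what sits where in `CCC(=O)/[C:1]([CH:11]=[CH2:7])=[CH:2]/[CH:6]=[CH:4]\[CH3:8]>>CCC(=O)[C:1](=[CH:11]/[CH3:7])/[CH:2]=[CH:6]\[CH:4]=[CH2:8]`. On the left, C8 is a methyl carbon attached to C4, at one end of the chain C8, C4, C6, C2, C1, C11, C7. That chain holds seven carbons. C7 is the terminal methylene of the vinyl group at the other end, attached through C11 to C1. C1 also carries the ketone group, with its ethyl side pointing outward from the chain. So C1 stands two bonds from C7 and four bonds from C8, and the ketone touches neither reacting carbon directly.

Reading across the arrow, the H8-C8 bond breaks and the H8-C7 bond forms. C8-C4 rises to a double bond, as do C6-C2 and C1-C11. C4-C6, C2-C1 and C11-C7 each drop to a single bond. On the right, C8 is the new terminal methylene and C7 is a methyl group on C11.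

As drawn, from left to right, this step is a [1,7]-sigmatropic hydrogen shift.

The forecaster reasoned that the chain would have to coil so that H8 could pass between its two ends. That coiling should cost energy on top of breaking a carbon-hydrogen bond at a methyl group. Delocalization along the whole chain should keep the barrier below that of a simple bond cleavage. The forecaster judged that the acyl group on C1 would have only a slight effect. For the overall energy, the forecaster reasoned that both sides would carry the same set of double bonds. It expected the step to end slightly downhill.

Energies are given in electronic energy at ωB97M-V/def2-TZVP//B3LYP-D3(BJ)/def2-SVP in the gas phase, unless something else is named, and a barrier is counted from the reactant at its lowest located minimum.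

How high is the climb? The calculation gives a 25.1 kcal/mol barrier in electronic energy above the reactant at its lowest located minimum at ωB97M-V/def2-TZVP//B3LYP-D3(BJ)/def2-SVP in the gas phase. The blind forecast of 28.0 kcal/mol for the barrier in electronic energy above the reactant at its lowest located minimum at ωB97M-V/def2-TZVP//B3LYP-D3(BJ)/def2-SVP in the gas phase lies 2.9 kcal/mol over the calculated value.

Next, the same geometries at other levels. On the geometries optimised at B3LYP-D3(BJ)/def2-SVP, the saddle point's and those of the minima on both sides, the barrier in electronic energy above the reactant at its lowest located minimum in the gas phase comes to 19.1 kcal/mol at B3LYP-D3(BJ)/def2-SVP, 22.6 kcal/mol at B3LYP/6-31G(d), 23.2 kcal/mol at M06-2X/def2-TZVP and 25.1 kcal/mol at ωB97M-V/def2-TZVP. Starting from the geometry's own level, going from B3LYP-D3(BJ)/def2-SVP to B3LYP/6-31G(d)//B3LYP-D3(BJ)/def2-SVP, in electronic energy in the gas phase, raises the barrier, counted from the reactant at its lowest located minimum, by 3.5 kcal/mol. Likewise, going from B3LYP-D3(BJ)/def2-SVP to M06-2X/def2-TZVP//B3LYP-D3(BJ)/def2-SVP, in electronic energy in the gas phase, raises the barrier, counted from the reactant at its lowest located minimum, by 4.1 kcal/mol.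

Now the continuum solvents. Going from the gas phase to a conductor-like polarizable continuum model of acetonitrile at B3LYP-D3(BJ)/def2-SVP, in electronic energy, moves the barrier, counted from the reactant at its lowest located minimum, by 0.5 kcal/mol, which counts as about the same, and going from the gas phase to the SMD (solvation model based on density) continuum model of acetonitrile at B3LYP-D3(BJ)/def2-SVP, in electronic energy, moves the barrier, counted from the reactant at its lowest located minimum, by 0.3 kcal/mol, which counts as about the same. For the other solvent, going from the gas phase to a conductor-like polarizable continuum model of toluene at B3LYP-D3(BJ)/def2-SVP, in electronic energy, moves the barrier, counted from the reactant at its lowest located minimum, by 0.3 kcal/mol, which counts as about the same, and going from the gas phase to the SMD (solvation model based on density) continuum model of toluene at B3LYP-D3(BJ)/def2-SVP, in electronic energy, moves the barrier, counted from the reactant at its lowest located minimum, by 0.1 kcal/mol, which counts as about the same.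

Where does the step lead? The path ends with a reaction energy in electronic energy between the minima at the two ends of the path at ωB97M-V/def2-TZVP//B3LYP-D3(BJ)/def2-SVP in the gas phase that comes to -0.9 kcal/mol. The geometry's own level has a reaction energy in electronic energy between the minima at the two ends of the path at B3LYP-D3(BJ)/def2-SVP in the gas phase that comes to -0.8 kcal/mol. The two sides show a reaction energy in electronic energy between the separate, relaxed molecules of the two sides at ωB97M-V/def2-TZVP//B3LYP-D3(BJ)/def2-SVP in the gas phase that comes to -3.1 kcal/mol. The blind forecast of -1.0 kcal/mol for the reaction energy in electronic energy between the separate, relaxed molecules of the two sides at ωB97M-V/def2-TZVP//B3LYP-D3(BJ)/def2-SVP in the gas phase lies 2.1 kcal/mol over the calculated value.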